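`COC(=O)C[C:7]#[N+:6][S-:4].C1CC1[CH:3]=[CH2:9]`

What sits on the reacting atoms? C7 carries a methylene that links it to the ester group, and N6 stands between C7 and S4. In the other molecule, C3 carries the cyclopropyl group and C9 is a bare methylene end. Written out, the step is `COC(=O)C[C:7]#[N+:6][S-:4].C1CC1[CH:3]=[CH2:9]>>COC(=O)C[C:7]1=[N:6][S:4][CH2:9][C@@H:3]1C1CC1`. Here partner A is `COC(=O)C[C:7]#[N+:6][S-:4]`, which bears S4, N6 and C7, and partner B is `[CH2:9]=[CH:3]C1CC1`, which bears C3 and C9.

The step drawn here, read from left to right, is a 1,3-dipolar cycloaddition of a nitrile sulfide to an alkene.

Which bonds have to change? Two new bonds form, C7-C3 and S4-C9. C3-C9 drops to a single bond, and C7-N6 drops to a double bond. The product holds a five-membered ring.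

What might one foresee from these structures alone? The forecaster reasoned that partner A would be a reactive dipole with a small gap to partner B. It reasoned that the cost of bringing C7 onto the substituted carbon C3 should raise the barrier somewhat. The forecaster reasoned that a sulfur-carbon bond would be intrinsically long, so S4-C9 should stand longer than C7-C3 at the transition state. The forecaster also reasoned that the soft sulfur end should lead the attack on the terminal carbon C9. It concluded that S4-C9 should be further along than C7-C3.

How long are the forming bonds at the saddle point? The optimised structure has lengths of 2.27 Å for C7-C3 and 2.73 Å for S4-C9 at the transition state. For the carbon-carbon bond, the forecast of 2.30 Å for C7-C3 is 0.03 Å longer than the calculated value and counts as a hit. The forecast of 2.45 Å for S4-C9 is 0.28 Å shorter than the calculated value. The ring closes with C7-C3 at 1.53 Å at the product end of the path and S4-C9 at 1.85 Å.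

The bond orders are of Wiberg's kind, in the IAO basis and the charges are IAO charges, at B3LYP-D3(BJ)/def2-SVP. How far has each bond come at the saddle point? The bond order of C7-C3 at the transition state, 0.27, and that of S4-C9, 0.27, are about the same. C7-C3 has covered 28% of the way to its product bond order at the transition state, and S4-C9 has covered 27% of the way to its product bond order. The calculation assigns a synchronicity of 0.99 at the transition state. The blind forecast that S4-C9 would be further along than C7-C3 at the transition state stays open: the calculation does not settle it.

And the two multiple bonds? They stand at a bond order of 2.18 for C7-N6 at the transition state and a bond order of 1.65 for C3-C9.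

Where between the two ends does this point lie? On average the two forming bonds stand at 28% of their change in bond order, and this is an early transition state. The path has a single stage.

Does either partner hand electrons to the other? The saddle point carries a net charge of 0.01 e on partner A at the transition state and a net charge of -0.01 e on partner B at the transition state.

What does it cost to bend each partner into shape? For the energies, unless something else is named, an energy here is an electronic energy at PBE0-D3(BJ)/def2-TZVP on geometries from B3LYP-D3(BJ)/def2-SVP in the gas phase, and a barrier is counted from the complex of the two partners. The electronic distortion energy of partner A at B3LYP-D3(BJ)/def2-SVP in the gas phase, 14.9 kcal/mol, is larger than that of partner B, 6.9 kcal/mol. Against this cost stands an electronic interaction energy of -17.9 kcal/mol between the two distorted partners at the transition state at B3LYP-D3(BJ)/def2-SVP in the gas phase.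

How high is the climb? It comes out as a 12.1 kcal/mol barrier in electronic energy above the complex of the two partners at PBE0-D3(BJ)/def2-TZVP//B3LYP-D3(BJ)/def2-SVP in the gas phase. The blind forecast of 14.0 kcal/mol for the barrier in electronic energy above the complex of the two partners at PBE0-D3(BJ)/def2-TZVP//B3LYP-D3(BJ)/def2-SVP in the gas phase lies 1.9 kcal/mol over the calculated value and counts as a hit.

Where does the step end? The path closes with a -47.4 kcal/mol reaction energy in electronic energy between the minima at the two ends of the path at PBE0-D3(BJ)/def2-TZVP//B3LYP-D3(BJ)/def2-SVP in the gas phase.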